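Reading along `C[Si](C)(C)C[C:7]#[N+:2][CH-:4][C:3](C)=[O:1]>>C[Si](C)(C)C[c:7]1[o:1][c:3](C)[cH:4][n:2]1`, a trimethylsilylmethyl group sits on C7, which is triply bonded to N2. N2 carries the formal positive charge and is joined to C4, which carries the formal negative charge, one hydrogen and the acetyl group. In that acetyl group, C3 bears a methyl group and the doubly bonded O1. As drawn, from left to right, this step is a ring closure of a C-acyl nitrile ylide to an oxazole. The new bond C7-O1 closes a five-membered ring of O1, C3, C4, N2 and C7. In the ring as drawn, C7-N2 drops to a double bond, C3-O1 drops to a single bond and C4-C3 rises to a double bond.

How high is the saddle point on the way to this ring, and what becomes of that height when the kind of energy or the starting point of the count changes? Barriers are counted from the reactant at its lowest located minimum; unless something else is named they are given in electronic energy, in the gas phase, at ωB97M-V/def2-TZVP//B3LYP-D3(BJ)/def2-SVP. On this footing the calculation finds a barrier of 0.6 kcal/mol in electronic energy above the reactant at its lowest located minimum at ωB97M-V/def2-TZVP//B3LYP-D3(BJ)/def2-SVP in the gas phase.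

The first correction is zero-point energy, and the step then has a barrier of 0.6 kcal/mol in electronic energy with zero-point energy above the reactant at its lowest located minimum at ωB97M-V/def2-TZVP//B3LYP-D3(BJ)/def2-SVP in the gas phase. Going from electronic energy to electronic energy with zero-point energy at B3LYP-D3(BJ)/def2-SVP in the gas phase moves the barrier, counted from the reactant at its lowest located minimum, by 0.0 kcal/mol, which counts as about the same. Enthalpy comes next, with a barrier of -0.1 kcal/mol in enthalpy above the reactant at its lowest located minimum at ωB97M-V/def2-TZVP//B3LYP-D3(BJ)/def2-SVP in the gas phase. Going from electronic energy to enthalpy at B3LYP-D3(BJ)/def2-SVP in the gas phase moves the barrier, counted from the reactant at its lowest located minimum, by 0.7 kcal/mol, which counts as about the same. Free energy is the following kind, and the saddle point stands at a barrier of 2.0 kcal/mol in free energy (harmonic, 1 atm) above the reactant at its lowest located minimum at ωB97M-V/def2-TZVP//B3LYP-D3(BJ)/def2-SVP in the gas phase. Going from electronic energy to free energy (harmonic, 1 atm) at B3LYP-D3(BJ)/def2-SVP in the gas phase raises the barrier, counted from the reactant at its lowest located minimum, by 1.4 kcal/mol.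

The treatment of low modes after Grimme places each vibration's entropy between that of a harmonic oscillator and that of a free rotor, closer to the rotor the softer the vibration, while zero-point energy and enthalpy stay harmonic. With this treatment the step has a barrier of 1.3 kcal/mol in free energy (low modes after Grimme, 1 atm) above the reactant at its lowest located minimum at ωB97M-V/def2-TZVP//B3LYP-D3(BJ)/def2-SVP in the gas phase. Going from electronic energy to free energy (low modes after Grimme, 1 atm) at B3LYP-D3(BJ)/def2-SVP in the gas phase moves the barrier, counted from the reactant at its lowest located minimum, by 0.7 kcal/mol, which counts as about the same.

The standard state is the last item on this list. The harmonic treatment then gives a barrier of 2.0 kcal/mol in free energy (harmonic, 1 M) above the reactant at its lowest located minimum at ωB97M-V/def2-TZVP//B3LYP-D3(BJ)/def2-SVP in the gas phase. The treatment of low modes gives a barrier of 1.3 kcal/mol in free energy (low modes after Grimme, 1 M) above the reactant at its lowest located minimum at ωB97M-V/def2-TZVP//B3LYP-D3(BJ)/def2-SVP in the gas phase.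

From where is the barrier counted? One molecule enters the step as drawn. The minimum at the reactant end of the path is a starting point of its own, and counting from it yields a barrier of 0.6 kcal/mol in electronic energy above the minimum at the reactant end of the path at ωB97M-V/def2-TZVP//B3LYP-D3(BJ)/def2-SVP in the gas phase.

Where does the step lead? The step has a reaction energy of -42.2 kcal/mol in electronic energy between the minima at the two ends of the path at ωB97M-V/def2-TZVP//B3LYP-D3(BJ)/def2-SVP in the gas phase. The step also has a reaction energy of -34.0 kcal/mol in electronic energy between the minima at the two ends of the path at B3LYP-D3(BJ)/def2-SVP in the gas phase.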